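The starting molecule `C=[C:8]([O:3][C:1](=C)C)[N:9](C)O` carries two groups on the vinylic carbon C8. One is the oxygen O3, which links C8 to a second vinylic carbon, C1. The other is the nitrogen N9, which bears a methyl group and a hydroxyl group. C8 also holds a terminal methylene group, and C1 holds a methylene group and a methyl group of its own. O3 is thus the bridge between two alkene carbons, and N9 sits one atom away from that bridge.

The products are `C=[C:1](C)[N:9](C)O` and `C=[C:8]=[O:3]`. Reading one side against the other, the nitrogen changes its carbon partner: N9-C1 forms, while N9-C8 breaks. The bridge opens on the side of the isopropenyl group, where C1-O3 breaks. The remaining link, C8-O3, rises to a double bond, and C8 keeps its methylene group, which leaves the cumulated fragment of the second product. At the saddle point the reacting atoms C1, O3, C8 and N9 form a ring of four atoms.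

The saddle point and the minima on both sides of it were optimised at B3LYP-D3(BJ)/def2-SVP, and the other levels are single points on those geometries. What remains open is a matter of numbers. How high is the barrier of this exchange at the level of the geometries? What does each other level give for the same saddle point, and how wide is the spread among them? On conventions, what follows is electronic energy at B3LYP-D3(BJ)/def2-SVP in the gas phase wherever nothing else is named, with each barrier counted from the minimum at the reactant end of the path.

For the height of the saddle point, on the geometries optimised at B3LYP-D3(BJ)/def2-SVP, the saddle point's and those of the minima on both sides, the barrier in electronic energy above the minimum at the reactant end of the path in the gas phase comes to 46.3 kcal/mol at B3LYP-D3(BJ)/def2-SVP, 47.9 kcal/mol at B3LYP/def2-SVP, 48.2 kcal/mol at M06-2X/def2-TZVP and 45.3 kcal/mol at ωB97M-V/def2-TZVP.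

The energy balance of the step is a separate question. The level of the geometries yields a 4.0 kcal/mol reaction energy in electronic energy between the minima at the two ends of the path at B3LYP-D3(BJ)/def2-SVP in the gas phase. The single point lacking the D3(BJ) term returns a 3.6 kcal/mol reaction energy in electronic energy between the minima at the two ends of the path at B3LYP/def2-SVP//B3LYP-D3(BJ)/def2-SVP in the gas phase. Next in the series stands a 4.7 kcal/mol reaction energy in electronic energy between the minima at the two ends of the path at M06-2X/def2-TZVP//B3LYP-D3(BJ)/def2-SVP in the gas phase. The fourth value is a 3.7 kcal/mol reaction energy in electronic energy between the minima at the two ends of the path at ωB97M-V/def2-TZVP//B3LYP-D3(BJ)/def2-SVP in the gas phase.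

The shifts of the barrier against the level of the geometries are taken in the same order of levels. To begin, going from B3LYP-D3(BJ)/def2-SVP to B3LYP/def2-SVP//B3LYP-D3(BJ)/def2-SVP, in electronic energy in the gas phase, raises the barrier, counted from the minimum at the reactant end of the path, by 1.6 kcal/mol. For the next level, going from B3LYP-D3(BJ)/def2-SVP to M06-2X/def2-TZVP//B3LYP-D3(BJ)/def2-SVP, in electronic energy in the gas phase, raises the barrier, counted from the minimum at the reactant end of the path, by 1.9 kcal/mol. Finally, going from B3LYP-D3(BJ)/def2-SVP to ωB97M-V/def2-TZVP//B3LYP-D3(BJ)/def2-SVP, in electronic energy in the gas phase, moves the barrier, counted from the minimum at the reactant end of the path, by 1.0 kcal/mol, which counts as about the same.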